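Two bonds have to be made in `[CH:2]#[N+:5][S-:3].c1cncc([C:6]2=[CH:9]CCC2)c1>>c1cncc([C@:6]23CCC[C@H:9]2[S:3][N:5]=[CH:2]3)c1`: C2-C6 and S3-C9. The step drawn here, read from left to right, is a 1,3-dipolar cycloaddition of a nitrile sulfide to an alkene. The nitrile sulfide `[CH:2]#[N+:5][S-:3]` is a chain of three heavy atoms: C2 carries one hydrogen and is triple-bonded to N5, N5 bears the formal positive charge, and S3 at the other end bears the formal negative charge. The alkene `[CH:9]1=[C:6](c2cccnc2)CCC1` is a five-membered carbocycle with one ring double bond. That double bond joins C6 and C9. C6 carries the pyridine ring and C9 carries one hydrogen. The remaining three ring atoms are methylene groups and take no part in the drawn bond changes. C2 is the end of the chain that bonds to C6, and S3 is the end that bonds to C9.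

The product `[CH:2]1=[N:5][S:3][C@@H:9]2CCC[C@:6]12c1cccnc1` holds a new five-membered ring with sulfur and nitrogen in it, and this ring shares one bond with the carbocycle. Its atoms run C2, N5, S3, C9, C6. C6-C9 drops to a single bond, and C2-N5 is drawn double on the product side. C2 keeps its hydrogen, C6 now has four carbon neighbours, and both C6 and C9 are drawn as stereocentres. The product is drawn with no formal charges.

By bond order is meant the Wiberg bond order in the IAO basis, by charge the IAO charge. The level is B3LYP-D3(BJ)/def2-SVP in the gas phase and the energies are given in electronic energy, unless something else is named; a barrier is counted from the complex of the two partners. The atoms to watch along the path are the pairs C2, C6 and S3, C9. At 4% of the stretch of the path in which the bonds change the electronic energy at B3LYP-D3(BJ)/def2-SVP in the gas phase is 6.1 kcal/mol above the complex of the two partners, with C2-C6 at 2.60 Å (bond order 0.06), S3-C9 at 2.94 Å (0.08).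

Where does the transition state lie? The transition state comes at 30% of the stretch of the path in which the bonds change. How far have the bond changes come there? Judged by how far the bond changes have come, the transition state is early. How high is that saddle point? The calculation finds a barrier in electronic energy above the complex of the two partners at B3LYP-D3(BJ)/def2-SVP in the gas phase that comes to 10.6 kcal/mol. Beside it stands a barrier in electronic energy above the complex of the two partners at ωB97M-V/def2-TZVP//B3LYP-D3(BJ)/def2-SVP in the gas phase that comes to 13.5 kcal/mol. The path has a single stage.

Beyond the transition state the bonds to read are C2-C6 and S3-C9. At 48% of the stretch of the path in which the bonds change the electronic energy at B3LYP-D3(BJ)/def2-SVP in the gas phase is 6.5 kcal/mol above the complex of the two partners, with C2-C6 at 1.97 Å (bond order 0.55), S3-C9 at 2.63 Å (0.49). The point at 48% of that stretch is not the path's end: its energy stands 42.7 kcal/mol above the minimum at the product end of the path. The step has a reaction energy in electronic energy between the minima at the two ends of the path at B3LYP-D3(BJ)/def2-SVP in the gas phase that comes to -36.2 kcal/mol. With the geometries unchanged, a better level, ωB97M-V/def2-TZVP, gives this step a reaction energy of -45.6 kcal/mol.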